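`C[C:2]1=[CH:9]C[CH:4]=[CH:8]1.O=C[CH:3]=[CH2:7]`

Student: how high is the barrier when these two molecules add to each other, and how far have the two new bonds come at the saddle point?

Let me begin with what a forecaster thought on seeing nothing but the drawings. The forecaster pictured the two new bonds being made in a single event. It reasoned that the aldehyde group would pull electrons toward itself, so that C7 should be the electron-poor end of the alkene. The forecaster argued that the methyl group on C2 would enrich the neighbouring end C9. The forecaster concluded that the pairing of C9 with C3 should be the less well matched one, and it expected this to add to the cost of the climb. For the geometry, the forecaster reasoned that the bond to the unsubstituted end C7 would be the shorter of the two at the saddle point. It thought that the bond to C3 would stay longer, since C3 should be steadied by the neighbouring carbonyl group. The forecaster judged that both distances would still exceed a single bond's length, so the saddle point should lie early on the way to the bicyclic product.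

Now to the structures and the computed answer. To fix the names, partner A is `C[C:2]1=[CH:9]C[CH:4]=[CH:8]1`, which bears C2, C4, C8 and C9, and partner B is `[CH2:7]=[CH:3]C=O`, which bears C3 and C7. Partner A is a five-membered ring with a methyl group on C2. Its four carbons C9, C2, C8 and C4 make up the diene, and the aldehyde group of partner B stands on C3. As drawn, C9-C3 forms and C4-C7 forms, while C2-C8 rises to a double bond and C2-C9, C4-C8 and C3-C7 drop to single bonds. At the saddle point the reacting atoms make a ring of six, in the endo arrangement with partner B s-cis.

Take the geometry one bond at a time. The optimised saddle point has C9-C3 at 2.65 Å at the transition state. On this distance, the forecast of 2.52 Å for C9-C3 was 0.13 Å too short, which counts as a hit. The other new bond is found as C4-C7 at 1.99 Å. The forecast of 2.18 Å for C4-C7 was 0.19 Å too long.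

Lengths alone do not tell how much bonding is there, so a word on the bookkeeping: charges are IAO charges and bond orders are Wiberg bond orders in the IAO basis, at B3LYP-D3(BJ)/def2-SVP. By that count, C9-C3 has made 19% of its change in bond order at the transition state, and C4-C7 has made 50% of its change in bond order. Across both of them, on average the two forming bonds stand at 35% of their change in bond order. As for where the saddle point lies on the path, the blind forecast that the transition state would be early holds: the transition state is early.

That leaves your question about the height. One convention comes in front of it: unless something else is named, an energy here is an electronic energy at ωB97M-V/def2-TZVP on geometries from B3LYP-D3(BJ)/def2-SVP in the gas phase, and a barrier is counted from the separated molecules. The product side is reached with a reaction energy in electronic energy between the separate, relaxed molecules of the two sides at ωB97M-V/def2-TZVP//B3LYP-D3(BJ)/def2-SVP in the gas phase that comes to -29.5 kcal/mol. For the climb itself the calculation gives a barrier in electronic energy above the separated molecules at ωB97M-V/def2-TZVP//B3LYP-D3(BJ)/def2-SVP in the gas phase that comes to 11.6 kcal/mol. Against this value, the blind forecast of 17.5 kcal/mol for the barrier in electronic energy above the separated molecules at ωB97M-V/def2-TZVP//B3LYP-D3(BJ)/def2-SVP in the gas phase was 5.9 kcal/mol too high.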